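Start with the drawn reactant, `C1O[C@H]1[C@@H:7]1[O:5][CH2:9]1`. Two epoxide rings are joined by a single carbon-carbon bond. The reacting ring holds C7, O5 and C9: C7 carries H7 and the other epoxide, and C9 is a methylene end. In the product `C1O[C@H]1[C-:7]=[O+:5][CH3:9]`, C9 has become a methyl group on O5. To get there C9-H7 forms, C7-H7 breaks and C9-C7 breaks, which opens the ring, and O5-C7 rises to a double bond. C7, C9 and H7 make up a three-membered ring of reacting atoms.

What would one expect from the structures alone? The forecaster reasoned that the step destroys a stable epoxide and creates a carbene-like carbon next to a positively charged oxygen, that the second epoxide should be a spectator giving no help, and that the barrier should therefore be very high. It pictured H7 roughly midway between its two carbons, with its old bond stretched. It also held that the ring bond must be substantially broken for the hydrogen to bridge, and so expected C9-C7 to be further along than C7-H7.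

Now the geometry, found at B3LYP-D3(BJ)/def2-SVP in the gas phase. The saddle point shows C9-H7 at 1.23 Å and C7-H7 at 1.45 Å and C9-C7 at 1.84 Å at the transition state. On the hydrogen's old bond, the forecast of 1.35 Å for C7-H7 came out 0.10 Å too short, which counts as a hit. On the ring bond, the forecast of 2.10 Å for C9-C7 came out 0.26 Å too long. By bond order, C7-H7 has come 66% of the way from its reactant to its product Wiberg bond order, and C9-C7 has come 59% of the way from its reactant to its product Wiberg bond order. As for the ranking of the two, the blind forecast that C9-C7 would be further along than C7-H7 at the transition state has the numbers leaning against it: they put C7-H7 ahead, though not by enough on every measure for a firm call. On its place along the path, the transition state is late.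

What does the climb cost? This level of theory gives a barrier of 76.5 kcal/mol in electronic energy above the minimum at the reactant end of the path at B3LYP/def2-SVP//B3LYP-D3(BJ)/def2-SVP in the gas phase, and the step ends at a reaction energy of 43.6 kcal/mol in electronic energy between the minima at the two ends of the path at B3LYP/def2-SVP//B3LYP-D3(BJ)/def2-SVP in the gas phase. On the height, the blind forecast of 75.0 kcal/mol for the barrier in electronic energy above the minimum at the reactant end of the path at B3LYP/def2-SVP//B3LYP-D3(BJ)/def2-SVP in the gas phase came out 1.5 kcal/mol too low, which counts as a hit.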